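Notes to self on the cycloaddition `Br[C:8]#[N+:2][O-:4].O=C1CCC[CH:6]=[C:5]1F>>O=C1CCC[C@H:6]2[O:4][N:2]=[C:8](Br)[C@@:5]12F`. Start with what sits on the reacting atoms. In `Br[C:8]#[N+:2][O-:4]` the carbon C8 carries the bromine and is triply bonded to N2, which bears the formal positive charge; O4 at the other end bears the negative one. In `O=C1CCC[CH:6]=[C:5]1F` the ring alkene is C5-C6. C5 holds the fluorine and is attached directly to the ketone carbon, while C6 has one hydrogen and a methylene neighbour.

Reading across to `O=C1CCC[C@H:6]2[O:4][N:2]=[C:8](Br)[C@@:5]12F`: two bonds form, C8-C5 and O4-C6. The bond C8-N2 drops to a double bond, and C5-C6 drops to a single bond. The bromine stays on C8 and the fluorine stays on C5, which becomes a ring-fusion carbon with four non-hydrogen neighbours. At the saddle point the reacting atoms form a ring of five atoms: C8, N2, O4, C6, C5.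

The saddle point and the minima on both sides were optimised at B3LYP-D3(BJ)/def2-SVP in the gas phase; the other four levels are single points on those structures. Two questions for these notes. What does going from the geometry's own level to each other level do to the barrier? And how high is the barrier at each of them?

Convention before any energy: what follows is electronic energy at B3LYP-D3(BJ)/def2-SVP in the gas phase wherever nothing else is named, with each barrier counted from the separated molecules.

Shifts, keeping the functional and changing the basis set to begin with. Set against B3LYP-D3(BJ)/def2-SVP, B3LYP-D3(BJ)/6-31G(d)//B3LYP-D3(BJ)/def2-SVP lowers the barrier, counted from the separated molecules, by 2.7 kcal/mol, both in electronic energy in the gas phase. With the triple-zeta basis, set against B3LYP-D3(BJ)/def2-SVP, B3LYP-D3(BJ)/def2-TZVP//B3LYP-D3(BJ)/def2-SVP raises the barrier, counted from the separated molecules, by 1.9 kcal/mol, both in electronic energy in the gas phase. Now the other functionals. Set against B3LYP-D3(BJ)/def2-SVP, PBE0-D3(BJ)/def2-SVP//B3LYP-D3(BJ)/def2-SVP moves the barrier, counted from the separated molecules, by 0.9 kcal/mol, which counts as about the same, both in electronic energy in the gas phase. For the remaining level, set against B3LYP-D3(BJ)/def2-SVP, ωB97M-V/def2-TZVP//B3LYP-D3(BJ)/def2-SVP raises the barrier, counted from the separated molecules, by 4.3 kcal/mol, both in electronic energy in the gas phase.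

Now the barriers themselves, same order of levels, worth having in one line for later lookup: the barrier in electronic energy above the separated molecules in the gas phase, always with the saddle point and the minima on both sides as optimised at B3LYP-D3(BJ)/def2-SVP, comes to 5.5 kcal/mol at B3LYP-D3(BJ)/def2-SVP, 2.7 kcal/mol at B3LYP-D3(BJ)/6-31G(d), 7.4 kcal/mol at B3LYP-D3(BJ)/def2-TZVP, 6.4 kcal/mol at PBE0-D3(BJ)/def2-SVP and 9.8 kcal/mol at ωB97M-V/def2-TZVP.

The reaction energies get their own paragraph. The geometry's own level yields a reaction energy in electronic energy between the separate, relaxed molecules of the two sides at B3LYP-D3(BJ)/def2-SVP in the gas phase that comes to -44.1 kcal/mol. The single points then give a reaction energy in electronic energy between the separate, relaxed molecules of the two sides at B3LYP-D3(BJ)/6-31G(d)//B3LYP-D3(BJ)/def2-SVP in the gas phase that comes to -49.4 kcal/mol. Next in the list is a reaction energy in electronic energy between the separate, relaxed molecules of the two sides at B3LYP-D3(BJ)/def2-TZVP//B3LYP-D3(BJ)/def2-SVP in the gas phase that comes to -40.5 kcal/mol. After that I have a reaction energy in electronic energy between the separate, relaxed molecules of the two sides at PBE0-D3(BJ)/def2-SVP//B3LYP-D3(BJ)/def2-SVP in the gas phase that comes to -49.8 kcal/mol. The final entry is a reaction energy in electronic energy between the separate, relaxed molecules of the two sides at ωB97M-V/def2-TZVP//B3LYP-D3(BJ)/def2-SVP in the gas phase that comes to -52.3 kcal/mol.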